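Where between the reactants and the product does the transition state of this step lie, and what does it cost to reach it? The reaction as drawn is `C/[CH:5]=[CH:7]/[CH:6]=[CH:8]/Cl.COC(OC)[CH:2]=[O:3]>>COC(OC)[C@@H:2]1[C@H:8](Cl)[CH:6]=[CH:7][C@H:5](C)[O:3]1`. The step drawn here, read from left to right, is a hetero-Diels-Alder reaction of a diene with a heterodienophile. Partner A is `C/[CH:5]=[CH:7]/[CH:6]=[CH:8]/Cl`, which bears C5, C6, C7 and C8, and partner B is `COC([CH:2]=[O:3])OC`, which bears C2 and O3.

Partner A has four carbons in a row, C5, C7, C6 and C8, with double bonds drawn at C7-C5 and C8-C6 and a single bond at C6-C7. The end carbon C5 carries a methyl group, and the other end carbon, C8, carries a chlorine atom. Partner B has a carbonyl group, C2-O3, and C2 carries the dimethoxymethyl group. Reading the two sides against each other, two bonds form: C8-C2 and C5-O3. C7-C5, C8-C6 and C2-O3 each drop to a single bond, and C6-C7 rises to a double bond. The product is a six-membered ring of O3, C2, C8, C6, C7 and C5, with the oxygen joined to C2 and C5. All three substituents stay on their atoms, so C2, C8 and C5 are each ring atoms with a substituent. Open at this point: how long are the new bonds at the saddle point, how much of the rewriting has happened there, which frontier orbital pair lies closer, and what does each partner pay for its change of shape?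

The transition state found is endo, with the dimethoxymethyl group as the reference group, and its reacting atoms form a ring of six atoms. The optimised structure has C8-C2 at 2.03 Å and C5-O3 at 2.06 Å at the transition state. For comparison, the path ends with C8-C2 at 1.54 Å at the product end of the path and C5-O3 at 1.43 Å.

By bond order is meant the Wiberg bond order in the IAO basis, at B3LYP-D3(BJ)/def2-SVP. How far has each forming bond come? The bond order of C8-C2 at the transition state, 0.47, is larger than that of C5-O3, 0.32. C8-C2 has made 48% of its change in bond order at the transition state, and C5-O3 has made 34% of its change in bond order. Within partner A, the saddle point has a C6-C7 bond order of 1.44, a C8-C6 bond order of 1.36 and a C7-C5 bond order of 1.43. The carbonyl group of partner B shows a C2-O3 bond order of 1.43. On average the two forming bonds stand at 41% of their change in bond order. Along the reaction coordinate, the saddle point is central, and the path has a single stage.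

Now the energies: here the level is PBE0-D3(BJ)/def2-SVP//B3LYP-D3(BJ)/def2-SVP in the gas phase, energies are told in free energy (low modes after Grimme, 1 atm) and a barrier is measured from the separated molecules, save where something else is named. Which pairing of occupied and empty orbitals lies closer? The gap from the HOMO of partner A to the LUMO of partner B at B3LYP-D3(BJ)/def2-SVP, 5.1 eV, is smaller than the gap from the HOMO of partner B to the LUMO of partner A at B3LYP-D3(BJ)/def2-SVP, 5.9 eV. What does it cost, in electronic energy, to bend each partner into its shape at the saddle point? The electronic distortion energy of partner B at B3LYP-D3(BJ)/def2-SVP in the gas phase, 14.3 kcal/mol, is smaller than that of partner A, 26.3 kcal/mol. The 26.3 kcal/mol of electronic energy to distort partner A, the 14.3 kcal/mol of electronic energy to distort partner B and the electronic interaction energy of -27.4 kcal/mol between them add up to the barrier of 13.2 kcal/mol in electronic energy above the separated molecules at B3LYP-D3(BJ)/def2-SVP in the gas phase.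

How high is the step, then? The calculation gives a barrier that comes to 28.3 kcal/mol above the separated molecules, in free energy (low modes after Grimme, 1 atm) at PBE0-D3(BJ)/def2-SVP//B3LYP-D3(BJ)/def2-SVP in the gas phase. The step closes with a reaction energy of -19.3 kcal/mol between the separate, relaxed molecules of the two sides, in free energy (low modes after Grimme, 1 atm) at PBE0-D3(BJ)/def2-SVP//B3LYP-D3(BJ)/def2-SVP in the gas phase.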